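Start with the groups in `O=C(C(F)(F)F)[C:4]#[N+:3][S-:9].C[C:2](C)=[CH:5]CC#N>>C[C:2]1(C)[S:9][N:3]=[C:4](C(=O)C(F)(F)F)[C@H:5]1CC#N`. C4 carries a trifluoroacetyl group and is triply bonded to N3, which bears a formal positive charge. S9, on N3, bears a formal negative charge. On the alkene, C2 carries two methyl groups, while C5 carries one hydrogen and a cyanomethyl chain.

Two bonds form, C4-C5 and S9-C2. C5-C2 drops to a single bond, and C4-N3 drops to a double bond. The product has a five-membered ring.

The step drawn here, read from left to right, is a 1,3-dipolar cycloaddition of a nitrile sulfide to an alkene.

How high is the barrier of this step? And which number does that question ask for, when one saddle point can be quoted in several kinds of energy and from more than one zero?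

Unless something else is named, an energy here is an electronic energy at ωB97M-V/def2-TZVP on geometries from B3LYP-D3(BJ)/def2-SVP in the gas phase, and a barrier is counted from the separated molecules. On that footing, the calculation finds a 5.4 kcal/mol barrier in electronic energy above the separated molecules at ωB97M-V/def2-TZVP//B3LYP-D3(BJ)/def2-SVP in the gas phase.

What happens to that figure once vibrations enter? Zero-point energy is the vibrational energy that a molecule keeps even in its lowest quantum state. Including it, the step has a 6.1 kcal/mol barrier in electronic energy with zero-point energy above the separated molecules at ωB97M-V/def2-TZVP//B3LYP-D3(BJ)/def2-SVP in the gas phase. Next in line stands a 5.8 kcal/mol barrier in enthalpy above the separated molecules at ωB97M-V/def2-TZVP//B3LYP-D3(BJ)/def2-SVP in the gas phase.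

What about free energy? Here the step has a 20.2 kcal/mol barrier in free energy (harmonic, 1 atm) above the separated molecules at ωB97M-V/def2-TZVP//B3LYP-D3(BJ)/def2-SVP in the gas phase. Handling the low modes differently brings a 20.6 kcal/mol barrier in free energy (low modes after Grimme, 1 atm) above the separated molecules at ωB97M-V/def2-TZVP//B3LYP-D3(BJ)/def2-SVP in the gas phase.

The standard state is still open. Changing it gives an 18.3 kcal/mol barrier in free energy (harmonic, 1 M) above the separated molecules at ωB97M-V/def2-TZVP//B3LYP-D3(BJ)/def2-SVP in the gas phase. With the low modes handled in the other way, the step shows an 18.7 kcal/mol barrier in free energy (low modes after Grimme, 1 M) above the separated molecules at ωB97M-V/def2-TZVP//B3LYP-D3(BJ)/def2-SVP in the gas phase.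

Up to here, every barrier has started from the separated molecules. The two partners also form a complex, and that minimum at the reactant end of the path is a zero of its own. What is the climb from there? The computed path has a 14.4 kcal/mol barrier in electronic energy above the complex of the two partners at ωB97M-V/def2-TZVP//B3LYP-D3(BJ)/def2-SVP in the gas phase. The same zero yields a 16.6 kcal/mol barrier in free energy (harmonic, 1 atm) above the complex of the two partners at ωB97M-V/def2-TZVP//B3LYP-D3(BJ)/def2-SVP in the gas phase.

How far apart do the two zeros lie? Counted from the complex of the two partners the barrier in electronic energy at B3LYP-D3(BJ)/def2-SVP in the gas phase is 11.5 kcal/mol higher than counted from the separated molecules. One caution: in a basis of this size each partner borrows the other's basis functions once the two are close, which lowers the complex and the transition state by a few kcal/mol against the separated molecules (basis-set superposition).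

Where does the step lead?

The step has a reaction energy of -38.6 kcal/mol in electronic energy between the minima at the two ends of the path at B3LYP-D3(BJ)/def2-SVP in the gas phase.

The path shows a reaction energy of -50.0 kcal/mol in electronic energy between the minima at the two ends of the path at ωB97M-V/def2-TZVP//B3LYP-D3(BJ)/def2-SVP in the gas phase.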